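`COC(=O)c1ccc(S[C:3]([O:4][CH2:9][CH:8]=[CH2:7])=[S:6])cc1>>COC(=O)c1ccc(S[C:3](=[O:4])[S:6][CH2:7][CH:8]=[CH2:9])cc1`

`O=[N+]([O-])c1cccc(S[C:3]([O:4][CH2:9][CH:8]=[CH2:7])=[S:6])c1>>O=[N+]([O-])c1cccc(S[C:3](=[O:4])[S:6][CH2:7][CH:8]=[CH2:9])c1`

Each of the two reactions drawn here, read from left to right, is a [3,3] rearrangement of an O-allylic thiono compound to the S-allylic thiolo compound, drawn as one step.

One group separates the two structures: the 4-(methoxycarbonyl)phenyl member has a methyl ester on its benzene ring, and the 3-nitrophenyl member has a nitro group there. The position changes with it: the ester stands para to the ring carbon that carries sulfur, the nitro group meta to that carbon. The rest of the two molecules is the same.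

Each molecule is built around C3. This carbon has a double bond to S6, a single bond to O4 and a single bond to a second, unlabelled sulfur, which joins it to the ring. O4 carries an allyl chain, attached through C9, with C8 in the middle and a double bond between C8 and C7.

In both reactions the new bond S6-C7 forms and O4-C9 breaks, in the same step. C3-O4 rises to a double bond and S6-C3 drops to a single bond. C9-C8 rises to a double bond and C8-C7 drops to a single bond.

The changed group stands further off, on neither a reacting atom nor a neighbour of one: from C3 the way to it leads through the unlabelled sulfur and into the ring.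

Each product has C3 as a carbonyl carbon, double-bonded to O4 and single-bonded to S6 and to the aryl sulfur. S6 now carries the allyl chain through C7, with the double bond between C9 and C8.

Either member's barrier starts from the reactant at its lowest located minimum; all barriers here are electronic energies in the gas phase; a gap is called only where it is larger than 1.0 kcal/mol; the geometries come from B3LYP-D3(BJ)/def2-SVP for both levels. Each member's transition state is a boat; the chair paths are not compared here.

The 4-(methoxycarbonyl)phenyl member's barrier stands at 25.7 kcal/mol and the 3-nitrophenyl member's at 22.9 kcal/mol at B3LYP-D3(BJ)/def2-SVP; the 3-nitrophenyl member's is the lower by 2.8 kcal/mol.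

The 4-(methoxycarbonyl)phenyl member comes to a barrier of 24.0 kcal/mol at B3LYP-D3(BJ)/def2-TZVP, the 3-nitrophenyl member to one of 21.9 kcal/mol; between the two lies a gap of 2.1 kcal/mol, the 3-nitrophenyl member being the lower.

The 4-(methoxycarbonyl)phenyl member's barrier moves by -1.7 kcal/mol from B3LYP-D3(BJ)/def2-SVP to B3LYP-D3(BJ)/def2-TZVP, the 3-nitrophenyl member's by -1.0 kcal/mol; the gap, the 3-nitrophenyl member's barrier less the 4-(methoxycarbonyl)phenyl member's, goes from -2.8 kcal/mol to -2.1 kcal/mol: a move of 0.7 kcal/mol.

Among 143 counted pairs that 121 reactions of the class form, barriers move by 1.4 kcal/mol in the median, gaps by 0.3 kcal/mol, each taken without its sign; in eight of ten pairs the gap moves by 0.8 kcal/mol at most; counted over the 79 pairs whose gap is called at B3LYP-D3(BJ)/def2-SVP: the same order at B3LYP-D3(BJ)/def2-TZVP in 63, the other order in none, too close to call in 16; this pair is one of those counted.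

If a further pair of this class is in question, the gap at B3LYP-D3(BJ)/def2-SVP carries over to B3LYP-D3(BJ)/def2-TZVP as it is, within 0.8 kcal/mol in eight cases of ten; a single barrier is another matter: its median move, 1.4 kcal/mol, is at least twice the gap's, 0.3 kcal/mol; the 0.8 kcal/mol comes from the spread of the gaps' moves and holds nothing of the error of either level.

Here the gap moves by 0.7 kcal/mol and so lies within the 0.8 kcal/mol that eight of ten keep; the order of the two holds, with the 3-nitrophenyl member the lower at B3LYP-D3(BJ)/def2-SVP as at B3LYP-D3(BJ)/def2-TZVP.

How often such an estimate holds was counted on some computed cases of the class; for further cases it may hold less often.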